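`CN1[CH2:7][CH:4]=[CH:5][CH2:9]1>>Cn1[cH:7][cH:4][cH:5][cH:9]1.[H][H]`

`CC(=O)O[C:5]1=[CH:4][CH2:7]N(C)[CH2:9]1>>CC(=O)O[c:5]1[cH:4][cH:7]n(C)[cH:9]1.[H][H]`

The pair shown is made of two reactions of a single class: each time, from left to right as drawn, a loss of dihydrogen from a five-membered ring (a 1,4-elimination across the ring).

One swap separates the two: on C5 the hydrogen member has a hydrogen atom where the acetoxy member has an acetoxy group, joined through its ester oxygen. That hydrogen atom is neither H7 nor H9. On the left-hand side of each reaction stands one molecule, a five-membered ring of the nitrogen, C7, C4, C5 and C9. The nitrogen carries a methyl group, C4-C5 is the ring's double bond, and C7 and C9 are methylene carbons. On the right-hand side stand two molecules: the ring, now a pyrrole, and dihydrogen. For both members the right-hand side has the new bond H7-H9, and H7-C7 and C9-H9 are gone. With the ring's bonds written out on the right-hand side, C7-C4 and C5-C9 rise to double bonds and C4-C5 drops to a single bond. The acetoxy group stands on C5 on both sides, and C5 is an atom whose bonds change, an end of C4-C5 and of C5-C9. C5 is also next to C9, which holds H9 on the left-hand side, and two bonds from C7, which holds H7 there.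

One definition serves both members: right-hand side less left-hand side, taken between the separate, relaxed molecules of the two sides; neither the kind of energy nor the level changes: each number is an electronic reaction energy at B3LYP-D3(BJ)/def2-SVP; reactants and products keep their gas-phase structures, and the solvent model is applied to these in a single-point calculation; reaction energies are ranked with their signs, the more negative being the lower, and not ranked at 1.0 kcal/mol or less apart. The hydrogen member has a reaction energy of 3.6 kcal/mol in the gas phase, the acetoxy member one of 5.9 kcal/mol; the hydrogen member's reaction energy is the lower of the two, by 2.3 kcal/mol. The reaction energies in a conductor-like polarizable continuum model of acetonitrile are 1.4 kcal/mol (the hydrogen member) and 4.0 kcal/mol (the acetoxy member): a difference of 2.6 kcal/mol, and the hydrogen member lies lower. The difference, the acetoxy member's reaction energy less the hydrogen member's, is itself a reaction energy: that of a formal exchange, the acetoxy member's reaction run forwards and the hydrogen member's run backwards. The step from the gas phase to the conductor-like model of acetonitrile changes the reaction energy of the hydrogen member by -2.2 kcal/mol and that of the acetoxy member by -1.9 kcal/mol; the difference was +2.3 kcal/mol and becomes +2.6 kcal/mol: a change of 0.3 kcal/mol. For 247 counted pairs from 215 reactions of the class, the median sizes are 1.1 kcal/mol for the shift of a reaction energy and 0.2 kcal/mol for the change of a difference; in eight pairs out of ten the change stays at 0.4 kcal/mol or less; for the 97 pairs that can be ranked in the gas phase, the ranking in the conductor-like model of acetonitrile is the same in 90, reversed in none and too close to call in 7; this pair is one of the pairs counted for the class. If a pair is a new one of this class, the difference in the gas phase is kept as the estimate in the conductor-like model of acetonitrile, with 0.4 kcal/mol either way covering eight cases out of ten; of the 97 ranked pairs the ranking survives in 90; a difference changes by 0.2 kcal/mol in the median, a reaction energy on its own shifts by 1.1 kcal/mol: at least twice as much; the counts compare one setting with the other and give no verdict on the continuum model. In this pair the difference changes by 0.3 kcal/mol, within the rule's 0.4 kcal/mol; and the hydrogen member keeps the lower reaction energy from the gas phase to the conductor-like model of acetonitrile.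

How often such an estimate holds was counted on some computed cases of the class; for further cases it may hold less often.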